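The bonds that have to break in `COc1cccc([C@:7]2(C(F)(F)F)[CH2:3][C:8](=O)[O:2]2)c1>>COc1cccc([C:7](C(F)(F)F)=[CH2:3])c1.O=[C:8]=[O:2]` are C3-C8 and C7-O2. As drawn, from left to right, this step is a loss of carbon dioxide from a beta-lactone ([2+2] cycloreversion to an alkene).

What is the reactant? `COc1cccc([C@:7]2(C(F)(F)F)[CH2:3][C:8](=O)[O:2]2)c1` holds a four-membered lactone ring, whose atoms run from C7 to C3, from C3 to C8, from C8 to O2, and from O2 back to C7. C8 is the carbonyl carbon of the ring. It carries an exocyclic oxygen by a double bond, and its two single bonds go to C3 and to the ring oxygen O2. C3 is the ring methylene, with two hydrogens, and it stands between C7 and C8.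

What sits on C7 beyond the ring? C7 is a quaternary carbon and a stereocentre, drawn with one defined configuration. It bears a trifluoromethyl group and a phenyl ring, and that phenyl ring has a methoxy group in the meta position. Neither of these two groups has a bond on the list of changes, and both stay on C7 as drawn.

Does any new pair of atoms become bonded? As drawn, none does: the two bonds that gain order already join their atoms in the reactant.

What is new in the products? The four-membered ring is gone, and two molecules stand in its place. In `[CH2:3]=[C:7](c1cccc(OC)c1)C(F)(F)F`, C3-C7 rises to a double bond: C3 is now a methylene end, and C7, no longer a stereocentre, bears the trifluoromethyl and methoxyphenyl groups. In `O=[C:8]=[O:2]`, O2-C8 rises to a double bond, and C8 bears two doubly bonded oxygens.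

Electronic energies in the gas phase, barriers from the reactant at its lowest located minimum; both levels on geometries from B3LYP-D3(BJ)/def2-SVP. From B3LYP/def2-SVP to B3LYP-D3(BJ)/def2-SVP this step's barrier goes from 38.4 kcal/mol to 37.4 kcal/mol: by -1.0 kcal/mol. Eight of ten of the 166 steps of its class computed alike show a move between -1.3 kcal/mol and -0.5 kcal/mol, with a median of -0.8 kcal/mol: this step lies inside that span. Add the class's median to a barrier at B3LYP/def2-SVP: in eight of ten or more of these steps the sum lay within 0.5 kcal/mol of the barrier at B3LYP-D3(BJ)/def2-SVP; on a next step of the class allow for as much. Held against this step: the sum, 37.6 kcal/mol, lies 0.2 kcal/mol from the barrier at B3LYP-D3(BJ)/def2-SVP, 37.4 kcal/mol: inside the allowance. This step's barrier is better taken from ωB97M-V/def2-TZVP, which on the same geometries gives 45.9 kcal/mol.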